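In `C[SiH2:1][CH2:9]/[CH:5]=[CH:7]/c1cccc(F)c1>>C[SiH2:1][C@H:7](c1cccc(F)c1)[CH:5]=[CH2:9]`, the left-hand structure has silicon Si1 carrying one methyl group, two hydrogens and the methylene carbon C9. C9 is joined on its other side to C5, and C5 carries one hydrogen and stands in a double bond to C7. C7 carries one hydrogen and a benzene ring, and that six-membered ring has a fluorine meta to the point of attachment. In the right-hand structure, `[CH2:9]=[CH:5][C@H:7]([SiH2:1]C)c1cccc(F)c1`, Si1 has its methyl group and its two hydrogens as before, and its remaining bond goes to C7. C7 there bears four different groups: Si1, the fluorinated ring, one hydrogen and C5, and it is drawn with a defined configuration. C5 carries one hydrogen and a double bond to C9, which is now a terminal methylene group.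

As drawn, from left to right, this step is a 1,3-silyl shift of an allylsilane.

The drawn changes are few and can be named atom by atom. Si1-C7 forms, and Si1-C9 breaks. The three carbons C9, C5 and C7 make up the chain along which silicon travels: Si1 stands on one end of that chain in the reactant and on the other end in the product. In the same step, C9-C5 rises to a double bond and C5-C7 drops to a single bond. Everything else stays as drawn. The methyl group and the two hydrogens remain on Si1, the ring remains on C7, and the fluorine remains on the ring. C9 has two hydrogens at both ends of the step, C5 has one, and C7 has one, so no hydrogen changes places and the two structures are isomers. Of the three chain carbons, C7 alone carries a substituent other than hydrogen, which places the ring at the carbon that receives silicon, while the carbon that gives silicon up bears hydrogens alone. The drawings fix the two ends of the step and say nothing about the path that joins them.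

How far a bond has come means the share that it has made of its change in Wiberg bond order between the path's two ends; energies are electronic, at B3LYP-D3(BJ)/def2-SVP, in the gas phase, counted from the minimum at the reactant end of the path. The barrier comes to 46.6 kcal/mol, the reaction energy to +5.5 kcal/mol. The saddle point has Si1-C7 at 2.36 Å (bond order 0.24) and Si1-C9 at 2.44 Å (bond order 0.20). At the saddle point the two forming and breaking bonds have come 53% of their way on the mean; its class, 181 steps computed alike, has a median of 51%, with eight of ten from 49% to 53%: this step lies at the upper edge of that span, within a point of its end. Of these steps the half with a reaction energy of +4.2 kcal/mol or under has its saddle points at a median of 51%, the other half at 53%: in this class the bonds have come less far at the saddle points of the less uphill steps; this step is of the more uphill half. Its class beside two others computed alike, in the order of their median reaction energies; each gives that median and the median of how far the bonds have come at the saddle points: a 1,3-dipolar cycloaddition of a nitrile ylide to an imine, 35 steps: -56.2 kcal/mol, 26%; a transfer of two hydrogens from an amine borane to an imine, 82 steps: -20.6 kcal/mol, 38%; this step's class, 181 steps: +4.2 kcal/mol, 51%. Over the steps of this step's class the bond in Si1-C7's place is the further along at the saddle point in 0 of every 100, the one in Si1-C9's place in 98; in 2 the two are level or no call can be made; in this step Si1-C9 is the further along. A next step of this step's class has 2 points to allow for around the class's median: eight of ten or more of its steps keep within that; less far the less uphill that next step is.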